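On seeing `C[CH:2](C)[CH3:9].NO[N:5]=[CH2:3]>>C[C:2](C)=[CH2:9].NO[NH:5][CH3:3]` the forecaster thought of a double hydrogen transfer through one ring. I read the drawing for myself before going further. Partner A is `C[CH:2](C)[CH3:9]`, which bears C2, H9, H2 and C9, and partner B is `[CH2:3]=[N:5]ON`, which bears C3 and N5. C2 carries two methyl groups, H2 and C9. C9 is a methyl carbon that gives up H9. C3 is the methylene end of the double bond. N5 bears an oxygen, and that oxygen bears an amino group. H9-C3 and H2-N5 form. C9-H9 and C2-H2 break. C2-C9 rises to a double bond, and C3-N5 drops to a single bond. The reacting atoms form a ring of six atoms.

Now the expectations, one at a time. The forecaster reasoned that both carbon-hydrogen bonds of partner A would have to be substantially broken. It reasoned that the new bonds would be only partly made at that point. It thought the bonds of partner A would be strong and nonpolar. The forecaster assumed that partner B would be only weakly polarized. The forecaster judged the barrier from these thoughts.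

The lengths came next. The forecaster reasoned that H2 should be further along on its way to N5. It thought H2-N5 would form readily and that N5 would be the more basic end. H9 was expected to lag on its way to C3. The forecaster concluded that partial bond character on both sides would make the transition state central.

I leave the drawing here and go to the calculation. The level is ωB97M-V/def2-TZVP//B3LYP-D3(BJ)/def2-SVP in the gas phase and the energies are given in electronic energy, unless something else is named; a barrier is counted from the separated molecules. I start with the structure at the top of the climb. It has a single imaginary frequency of 1678i cm-1. I want the energy of the overall change next. The balance between the two sides comes as a reaction energy of 10.6 kcal/mol in electronic energy between the separate, relaxed molecules of the two sides at ωB97M-V/def2-TZVP//B3LYP-D3(BJ)/def2-SVP in the gas phase.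

Now I split the climb by partner. The 55.9 kcal/mol of electronic energy to distort partner A, the 14.3 kcal/mol of electronic energy to distort partner B and the electronic interaction energy of -25.6 kcal/mol between them add up to the barrier of 44.6 kcal/mol in electronic energy above the separated molecules at B3LYP-D3(BJ)/def2-SVP in the gas phase. That settles the split, and I move to the main figure. The climb comes out as a 54.3 kcal/mol barrier in electronic energy above the separated molecules at ωB97M-V/def2-TZVP//B3LYP-D3(BJ)/def2-SVP in the gas phase. The blind forecast of 55.0 kcal/mol for the barrier in electronic energy above the separated molecules at ωB97M-V/def2-TZVP//B3LYP-D3(BJ)/def2-SVP in the gas phase came out 0.7 kcal/mol too high, which counts as a hit.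

Geometry now, one new bond at a time. The bond to C3 runs through H9-C3 at 1.11 Å at the product end of the path and H9-C3 at 1.31 Å at the transition state. The forecast of 1.45 Å for H9-C3 came out 0.14 Å too long. I take the bond to N5 the same way, with H2-N5 at 1.03 Å at the product end of the path and H2-N5 at 1.33 Å at the transition state. The forecast of 1.35 Å for H2-N5 came out 0.02 Å too long, which counts as a hit.

The two breaking bonds are my next stop. C9-H9 at the transition state, 1.44 Å, is longer than C2-H2, 1.34 Å. Lengths alone leave me short, so I go to electrons. By bond order is meant the Wiberg bond order in the IAO basis, by charge the IAO charge, at B3LYP-D3(BJ)/def2-SVP. I begin with the new bonds. The bond order of H9-C3 at the transition state, 0.54, is larger than that of H2-N5, 0.46. By these bond orders, the forecast that H2 would be further along and H9 would lag does not hold. The breaking pair comes after them. The bond order of C9-H9 at the transition state, 0.41, and that of C2-H2, 0.45, are about the same. Beside these stand C2-C9 with a bond order of 1.31 at the transition state and C3-N5 with a bond order of 1.30.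

Charge moves as well. Partner A has given up 0.19 e of charge at the transition state, and partner B has taken up 0.19 e of charge at the transition state. The frontier orbitals are the next thing I check. The gap from the HOMO of partner A to the LUMO of partner B at B3LYP-D3(BJ)/def2-SVP, 8.2 eV, is smaller than the gap from the HOMO of partner B to the LUMO of partner A at B3LYP-D3(BJ)/def2-SVP, 8.7 eV.

One question remains: how the change is spread over the path, and where the top stands on it. Along the path the bonds change in one stage. On average the four forming and breaking bonds stand at 54% of their change in bond order at the transition state. The blind forecast that the transition state would be central holds: the transition state is central.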